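`COC(=O)CC[C:9][F:7].CC[SiH3:6]`

How much of the bond making at C9 has happened by the time the system reaches its saddle point?

The reaction as drawn is `COC(=O)CC[C:9][F:7].CC[SiH3:6]>>CC[SiH2:6][C@H:9](CCC(=O)OC)[F:7]`. As drawn, from left to right, this step is an insertion of a singlet carbene into the Si-H bond of a hydrosilane. Here partner A is `COC(=O)CC[C:9][F:7]`, which bears F7 and C9, and partner B is `CC[SiH3:6]`, which bears H6 and Si6. On the left, C9 carries only F7 and a chain of two methylene groups that leads to the methyl ester group. Si6 carries an ethyl group and three hydrogens, H6 among them. On the right, C9 has four neighbours: Si6, F7, the former H6 and the chain. Reading the two sides against each other, C9-Si6 forms, C9-H6 forms and Si6-H6 breaks. Do silicon and hydrogen reach C9 at the same pace? Does H6 leave Si6 in step with its arrival at C9?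

Take the ends of the path as the yardstick. Partner B brings Si6-H6 at 1.49 Å at the reactant end of the path, and the product has C9-Si6 at 1.91 Å at the product end of the path and C9-H6 at 1.10 Å. Between those ends, the optimised saddle point has 2.53 Å for C9-Si6 and 2.02 Å for C9-H6 and 1.51 Å for Si6-H6 at the transition state.

Bond orders give a second yardstick; the bond orders are of Wiberg's kind, in the IAO basis and the charges are IAO charges, at B3LYP-D3(BJ)/def2-SVP. C9-Si6 stands at 24% of its change in bond order at the transition state, and C9-H6 stands at 15% of its change in bond order. In absolute terms, the bond order of C9-Si6 at the transition state, 0.25, is larger than that of C9-H6, 0.15. Next, Si6-H6 stands at 16% of its change in bond order at the transition state, and at the transition state, Si6-H6 and C9-H6 are about equally far along. Over the whole set, the three forming and breaking bonds have made 19% of their change in bond order on average at the transition state, and the transition state is early.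

What is actually moving as the system crosses the saddle? The structure has a single imaginary frequency of 108i cm-1. In that motion, C9-Si6 makes up 60% of the stretching of the three forming and breaking bonds in the imaginary mode, and C9-H6 makes up 39% of the stretching of the three forming and breaking bonds in the imaginary mode.

Has charge moved between the partners by this point? On the silicon side the calculation has 0.64 e on Si6 at the reactant end of the path and 0.67 e on Si6 at the transition state. The carbon side shows 0.14 e on C9 at the reactant end of the path and 0.13 e on C9 at the transition state. Which pairing of filled and empty orbitals lies closer? The orbital picture offers a gap of 6.7 eV from the HOMO of partner B to the LUMO of partner A at B3LYP-D3(BJ)/def2-SVP, alongside a gap of 6.9 eV from the HOMO of partner A to the LUMO of partner B at B3LYP-D3(BJ)/def2-SVP.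

Now the energies. For these, the setting, unless another is named: electronic energy, ωB97M-V/def2-TZVP//B3LYP-D3(BJ)/def2-SVP, the gas phase, with a barrier measured from the separated molecules. How high is the climb? The calculation arrives at a barrier that comes to -1.2 kcal/mol above the separated molecules, in electronic energy at ωB97M-V/def2-TZVP//B3LYP-D3(BJ)/def2-SVP in the gas phase. A second count gives a barrier that comes to 2.7 kcal/mol above the complex of the two partners, in electronic energy at ωB97M-V/def2-TZVP//B3LYP-D3(BJ)/def2-SVP in the gas phase. The minus sign means that the saddle point lies below the separated molecules, which first bind to a complex 3.9 kcal/mol below them.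

What does it cost to bend each partner into shape? The electronic distortion energy of partner A at B3LYP-D3(BJ)/def2-SVP in the gas phase, 2.0 kcal/mol, and that of partner B, 1.7 kcal/mol, are about the same. Once bent, the partners meet with an electronic interaction energy of -7.0 kcal/mol between the two distorted partners at the transition state at B3LYP-D3(BJ)/def2-SVP in the gas phase.

Where does the step end? It closes with a reaction energy of -81.0 kcal/mol between the separate, relaxed molecules of the two sides, in electronic energy at ωB97M-V/def2-TZVP//B3LYP-D3(BJ)/def2-SVP in the gas phase.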